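What happens across the carbon-carbon bond in `C[N:7](O)[C@@:9](C)(O)[CH2:2][OH:4]>>C[N:7](O)[CH2:2][C:9](C)(O)[OH:4]`? The forecaster thought of an exchange of two sigma bonds. The drawn structures name the partners in that exchange. C9 carries a methyl group, a hydroxyl group and N7, and C2 is a methylene carbon bearing O4 as its hydroxyl. In the product N7 stands on C2 and O4 stands on C9. So C2-O4 and C9-N7 break, while C2-N7 and C9-O4 form, and the reacting atoms make up a ring of four atoms at the transition state.

What would such a step cost? The forecaster reasoned that no carbocation or carbanion would develop fully. It reasoned that no new pi bond would form either, so that no ionic or pericyclic route would be open, but it was mistaken to rule out a pericyclic route on that ground, since a concerted (dyotropic) exchange of two sigma bonds is itself classed as pericyclic. The four-center arrangement should bend the bonds at both carbons away from tetrahedral. The migrating nitrogen and oxygen should get only modest help from their lone pairs in bridging two carbons. The hydroxyl groups on C9 and N7 might donate some electron density into the bridging region, and this should ease the climb somewhat. The forecaster concluded with a single figure for the barrier.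

Where would the transition state lie? The product should lie close in energy to the reactant, and the forecaster inferred a central transition state from that. It guessed one stretched length for C9-N7 and one for C9-O4.

How high is the climb in the calculation? Unless something else is named, an energy here is an electronic energy at B3LYP-D3(BJ)/def2-SVP in the gas phase, and a barrier is counted from the minimum at the reactant end of the path. The computed path arrives at a barrier of 85.3 kcal/mol in electronic energy above the minimum at the reactant end of the path at B3LYP-D3(BJ)/def2-SVP in the gas phase. The blind forecast of 55.0 kcal/mol for the barrier in electronic energy above the minimum at the reactant end of the path at B3LYP-D3(BJ)/def2-SVP in the gas phase lies 30.3 kcal/mol under the calculated value. For the step from end to end, the calculation has a -5.2 kcal/mol reaction energy in electronic energy between the minima at the two ends of the path at B3LYP-D3(BJ)/def2-SVP in the gas phase. At this level the product lies further below the reactant than the forecaster had guessed.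

Now the geometry of the saddle point. The bond that leaves C9 begins with a C9-N7 distance of 1.46 Å at the reactant end of the path and reaches a C9-N7 distance of 2.42 Å at the transition state. The forecast of 2.05 Å for C9-N7 is 0.37 Å shorter than the calculated value.

The new bond at C9 comes next, with a C9-O4 distance of 2.15 Å and then a C9-O4 distance of 1.41 Å at the product end of the path. The blind forecast of 2.00 Å for C9-O4 at the transition state is 0.15 Å shorter than the calculated value and counts as a hit.

What of the two bonds at C2? The path takes the old one from a C2-O4 distance of 1.42 Å at the reactant end of the path to a C2-O4 distance of 1.89 Å at the transition state. The new one goes from a C2-N7 distance of 2.03 Å to a C2-N7 distance of 1.45 Å at the product end of the path.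

The electrons are the remaining question. By bond order is meant the Wiberg bond order in the IAO basis, by charge the IAO charge. The oxygen O4 starts with a charge of -0.52 e on O4 at the reactant end of the path and stands at a charge of -0.72 e on O4 at the transition state. The nitrogen N7 starts with a charge of -0.11 e on N7 at the reactant end of the path and stands at a charge of -0.26 e on N7 at the transition state.

The two forming bonds show a C2-N7 bond order of 0.37 and a C9-O4 bond order of 0.21. The two breaking bonds show a C2-O4 bond order of 0.42 and a C9-N7 bond order of 0.21. C9-N7 has covered 82% of the way to its product bond order, and C2-O4 has covered 58% of the way to its product bond order. C2-N7 has covered 35% of the way to its product bond order, and C9-O4 has covered 19% of the way to its product bond order. Along the path C9-N7 changes before C9-O4, and the path runs in one stage. The four forming and breaking bonds have made 48% of their change in bond order on average at the transition state.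

On the place of the saddle point along the path, the blind forecast that the transition state would be central holds: the transition state is central.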